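In the reaction `C[CH:5]=[C:7]=O.COC(C[CH:8]=[O:9])OC>>COC(C[C@@H:8]1[C@H:5](C)[C:7](=O)[O:9]1)OC`, a methyl group and a hydrogen sit on C5, a doubly bonded oxygen sits on C7, and a hydrogen and a methylene group sit on C8, while O9 is bonded to C8 alone. The step drawn here, read from left to right, is a [2+2] cycloaddition of a ketene with a carbonyl compound to a beta-lactone.

The ketene `C[CH:5]=[C:7]=O` has a short chain of double bonds: C7 has two neighbours, C5 and its oxygen, and a double bond to each. The carbonyl compound `COC(C[CH:8]=[O:9])OC` is an aldehyde, in which C8 is doubly bonded to O9. Its methylene group links C8 to a carbon that carries a hydrogen and two methoxy groups, and that part of the molecule takes no part in the bond changes.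

Two bonds form in the step. C5-C8 joins the methyl-bearing carbon of the ketene to the aldehyde carbon, and C7-O9 joins the other ketene carbon to the aldehyde oxygen. C5-C7 drops to a single bond, and C8-O9 drops to a single bond as well.

The product `COC(C[C@H:8]1[O:9][C:7](=O)[C@H:5]1C)OC` holds a new four-membered ring made of three carbons and one oxygen. C5 now bears its methyl group and hydrogen beside two ring bonds, and C8 bears its hydrogen and the dimethoxy-substituted side chain beside two ring bonds. C7 is the carbonyl carbon of the ring, and O9 is the ring oxygen between C7 and C8. As drawn, C5 and C8 are both stereocentres.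

Both barriers are electronic energies in the gas phase, counted from the separated molecules, on geometries from B3LYP-D3(BJ)/def2-SVP. At B3LYP/def2-SVP this step's barrier is 28.9 kcal/mol, at B3LYP-D3(BJ)/def2-SVP 23.5 kcal/mol: a move by -5.4 kcal/mol. For that change the class's median is -5.8 kcal/mol over 357 steps computed alike; eight of ten lie between -7.6 kcal/mol and -4.4 kcal/mol; this step lies inside that span. In eight of ten or more of these steps the class's median, added to the barrier at B3LYP/def2-SVP, gave the barrier at B3LYP-D3(BJ)/def2-SVP to within 1.8 kcal/mol: on a next step of the class computed alike allow for that much. For this step too the sum came within the allowance: 23.1 kcal/mol, 0.4 kcal/mol from its barrier at B3LYP-D3(BJ)/def2-SVP.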